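A: Here is the step as drawn: `C(#Cc1cc(OCC#N)ccc1)c1ccc(cc1)CC[C:1](=O)[O-:4].C[CH2:7][Br:2]>>c1(CC[C:1]([O:4][CH2:7]C)=O)ccc(C#Cc2cc(ccc2)OCC#N)cc1.[Br-:2]`. The substrate carries a formal negative charge on O4, a carboxylate oxygen. O4 is bonded to C1, and C1 also bears a second oxygen and a two-carbon chain joined to a benzene ring.

B: And beyond that ring?

A: A carbon-carbon triple bond, a second benzene ring, and on that ring an ether oxygen with a cyanomethyl group. None of these groups sits on a reacting atom.

B: What about the other partner?

A: In the bromoethane, C7 bears Br2, a methyl group and two hydrogens.

B: What has to change between the two sides?

A: O4-C7 forms and C7-Br2 breaks. In the products, C7 holds O4 in place of Br2, and Br2 is a bromide ion. In kind, the step is a halide displacement at carbon by a carboxylate.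

B: How long is C7-Br2 in the reactant, and how long are the two bonds at the saddle point?

A: The bromoethane has C7-Br2 measuring 2.00 Å at the reactant end. The saddle point shows 2.13 Å for O4-C7 and 2.43 Å for C7-Br2 at the saddle point.

B: And the new bond in the product?

A: The ester has O4-C7 at 1.46 Å at the path's product end. To read the saddle point further, note that bond orders (Wiberg) and charges come from GFN2-xTB.

B: What bond orders do O4-C7 and C7-Br2 have there?

A: The calculation finds O4-C7 with a bond order of 0.28 at the saddle point and C7-Br2 with a bond order of 0.54.

B: O4 is also bonded to C1. What becomes of C1-O4?

A: The optimised structure shows C1-O4 with a bond order of 1.40.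

B: What angle do O4, C7 and Br2 make at the saddle point?

A: The computed geometry has an angle O4-C7-Br2 of 164° at the saddle.

B: Which partner gives electrons to the other?

A: The substrate has given up charge at the transition state, and the bromoethane has taken up charge at the transition state.

B: How high is the barrier?

A: The origin of both geometries and energies is OrbMol v2, a neural network potential. Counting starts at the complex of the two partners, with gas-phase free energy (low modes after Grimme, 298 K, 1 atm), unless noted. The calculation gives this step an 11.1 kcal/mol barrier. The path began from one starting conformer. The potential was built to copy ωB97M-V in def2-TZVPD.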